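The bonds to be made and broken in `CC(C)[C:10]#[N+:6][CH-:8][C:7](C)=[C:5](C)[CH3:4]>>CC(C)/[CH:10]=[N:6]/[CH:8]=[C:7](/C)[C:5](C)=[CH2:4]` are H4-C10, which forms, and H4-C4, which breaks. As drawn, from left to right, this step is a [1,6] shift of hydrogen from a methyl group, cis to the dipole on the far carbon of the vinyl group, to the nitrile carbon of a C-vinyl nitrile ylide, giving a 2-azatriene. The reactant carries a formal positive charge on N6 and a formal negative charge on C8, and the product carries no formal charge. In the reactant, C10 bears an isopropyl group and is triply bonded to N6; in the product, C10 bears that isopropyl group and the former H4 and is doubly bonded to N6. C8 bears one hydrogen. C7 bears a methyl group and is doubly bonded in the reactant to C5, which bears a further methyl group beside the methyl carbon C4. H4 is one of three hydrogens on C4 in the reactant. H4 passes from C4 to C10, and C4 becomes a methylene end with two hydrogens. C4-C5 rises to a double bond, C7-C8 rises to a double bond, and C5-C7 drops to a single bond. No structure was relaxed in a solvent model: each such model acts on the gas-phase geometries as they are; barriers are told in electronic energy, at B3LYP-D3(BJ)/def2-SVP; every barrier is taken from the reactant at its lowest located minimum. This step's barrier stands at 13.5 kcal/mol in a conductor-like polarizable continuum model of acetonitrile and at 14.2 kcal/mol in the SMD (solvation model based on density) continuum model of acetonitrile: a change of +0.7 kcal/mol. Among the steps counted for the class, 166 in all, a median shift of +0.6 kcal/mol is found, and a span of +0.5 kcal/mol to +0.8 kcal/mol for eight of ten; this step belongs to those counted and lies within that span. With a further step of the class in view, the class's rule gives that step's barrier in the SMD model of acetonitrile as the one in the conductor-like model of acetonitrile plus 0.6 kcal/mol, the margin being 0.2 kcal/mol (so far does the span reach from its median); the margin takes up the spread of the shift: how near a continuum model comes to a real solvent is another matter. For the step at hand, 13.5 kcal/mol plus 0.6 kcal/mol gives 14.1 kcal/mol; the calculation in the SMD model of acetonitrile gives 14.2 kcal/mol; the gap, 0.1 kcal/mol, lies inside the margin; without the 0.6 kcal/mol of the rule the gap is 0.7 kcal/mol.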